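The bonds that have to be made and broken carry their atom labels in the reaction as drawn: `[CH3:3][OH:8].N#CC[N:2]=[CH2:7]>>[CH2:3]=[O:8].N#CC[NH:2][CH3:7]`. As drawn, from left to right, this step is an uncatalysed transfer of two hydrogens from an alcohol to an imine. The two new bonds are H3-C7 and H8-N2, and the two bonds that break are H3-C3 and O8-H8. Hydrogen H8 passes from oxygen O8 to nitrogen N2, and hydrogen H3 passes from carbon C3 to carbon C7. In the same step C3-O8 rises to a double bond and C7-N2 drops to a single bond. Each of C3, O8, C7 and N2 stands in two of these six bonds. The alcohol is methanol, `[CH3:3][OH:8]`. C3 is its methyl carbon, bonded to O8 and to three hydrogens, of which H3 is the one that moves, and O8 carries H8 as its sole hydrogen. Both moving hydrogens thus start on neighbouring atoms, C3 and O8. The imine is `N#CC[N:2]=[CH2:7]`, and its double bond joins C7 to N2. C7 is a terminal methylene carbon with two hydrogens and no other substituent. N2 bears no hydrogen as drawn; its single substituent is a methylene group that carries the cyano group, which places the cyano group one carbon away from N2. The two hydrogens arrive on neighbouring atoms, C7 and N2. The alcohol ends as formaldehyde, `[CH2:3]=[O:8]`, with C3 bearing two hydrogens and a double bond to O8, and with O8 bearing no hydrogen. The imine ends as the secondary amine `N#CC[NH:2][CH3:7]`. In it C7 is a methyl carbon, holding the former H3 beside its two original hydrogens, and N2 holds the former H8, C7 and the cyanomethyl group. The cyano group keeps its triple bond, and the methylene group between it and N2 keeps its two hydrogens; neither stands among the bonds that change. Each reacting carbon has hydrogens and its one partner, O8 or N2, as its sole neighbours. All four species are drawn without formal charges, and none of them contains a ring. At B3LYP-D3(BJ)/def2-SVP in the gas phase: electronic energies, counted from the complex of the two partners; a bond's progress is the share made of its change in Wiberg bond order between the path's two ends. The step has a barrier of 29.5 kcal/mol and a reaction energy of -5.5 kcal/mol. The saddle point has H3-C7 at 1.48 Å (bond order 0.37), H8-N2 at 1.19 Å (bond order 0.53), H3-C3 at 1.29 Å (bond order 0.57) and O8-H8 at 1.28 Å (bond order 0.36). 48%: so far, on the mean, the four forming and breaking bonds have come at the saddle point; over 76 steps of the class, computed alike, the median is 52%, and the middle eight tenths run from 49% to 56%: this step lies at the lower edge of that span, within a point of its end. Of these steps the half with a reaction energy of +3.8 kcal/mol or under has its saddle points at a median of 50%, the other half at 54%: in this class the bonds have come less far at the saddle points of the less uphill steps; this step is of the less uphill half. Beside two other classes computed alike, from the most downhill on, each with its median reaction energy and the median of how far the bonds have come at its saddle points: 55 steps of the kind a 1,3-dipolar cycloaddition of a nitrile sulfide to a nitrile: -51.7 kcal/mol, 20%; 170 steps of the kind a loss of carbon dioxide from a beta-lactone ([2+2] cycloreversion to an alkene): -14.9 kcal/mol, 59%; this step's own class, 76 steps: +3.8 kcal/mol, 52%. On a next step of this step's class allow for 4 points to either side of the class's median: eight of ten or more of its steps lie within that; less far the less uphill that next step is. B3LYP-D3(BJ)/def2-SVP puts this step's barrier too low: on the same geometries ωB97M-V/def2-TZVP gives 36.5 kcal/mol.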